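The first thought of a forecaster shown `C/[N:2]=[N+:4](\C)[N-:1]C(=O)C(F)(F)F.c1coc([C:3]#[CH:5])c1>>C[N:2]1[N:4](C)[N:1](C(=O)C(F)(F)F)[C:3](c2ccco2)=[CH:5]1` would go to the chain of three nitrogens on the left. The step drawn here, read from left to right, is a 1,3-dipolar cycloaddition of an azimine to an alkyne. Partner A is `C/[N:2]=[N+:4](\C)[N-:1]C(=O)C(F)(F)F`, which bears N1, N2 and N4, and partner B is `[CH:5]#[C:3]c1ccco1`, which bears C3 and C5.

In partner A, N4 stands in the middle of the chain, N2 and N4 each carry a methyl group, and N1 carries the trifluoroacetyl group. N2-N4 is drawn as a double bond, with the positive formal charge on N4 and the negative one on N1. In partner B the furan ring stands on C3, C5 carries one hydrogen, and C3-C5 is drawn as a triple bond. Two bonds form, N2-C5 and N1-C3, and they close a five-membered ring of N1, N4, N2, C5 and C3. In the product N2-N4 drops to a single bond, and C3-C5 remains as a double bond within the ring.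

The forecaster pictured the chain as a dipole with its negative end on N1. It reasoned that the trifluoroacetyl group would damp the nucleophilic character of that nitrogen. It expected the furan ring to push electron density into C3 and to leave C5 as the more electrophilic terminus, a premise that is probably mistaken, since donation by conjugation mainly enriches the far carbon, C5, and makes it the more nucleophilic end. The forecaster argued that the same conjugation would lower the cost of bending the alkyne. The forecaster concluded with a single figure for the barrier above the encounter complex.

The two distances were to come from the same reading of the alkyne. The forecaster reasoned that the furan ring would obstruct the approach to C3. It expected the density supposedly pushed onto C3 to work against attack by the anionic N1. The new bond at C3 should therefore stay the longer one at the saddle point, while N2 should already stand close to C5. It expected the transition state as a whole to be central, neither early nor late.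

Now the calculation. For the energies that come next, unless something else is named, barriers are counted from the complex of the two partners and given in electronic energy, in the gas phase, at ωB97M-V/def2-TZVP//B3LYP-D3(BJ)/def2-SVP. The saddle point between the partners has a single imaginary frequency of 366i cm-1, and the path runs in one stage.

The frontier orbitals of the two partners open the account. Partner A has the HOMO of partner A at -7.0 eV at B3LYP-D3(BJ)/def2-SVP and the LUMO of partner A at -2.3 eV at B3LYP-D3(BJ)/def2-SVP. Partner B has the HOMO of partner B at -6.2 eV at B3LYP-D3(BJ)/def2-SVP and the LUMO of partner B at -0.9 eV at B3LYP-D3(BJ)/def2-SVP. Across the two molecules, the gap from the HOMO of partner A to the LUMO of partner B at B3LYP-D3(BJ)/def2-SVP, 6.1 eV, is larger than the gap from the HOMO of partner B to the LUMO of partner A at B3LYP-D3(BJ)/def2-SVP, 3.9 eV.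

The cost of reaching the saddle point from the separated molecules splits into distortion and interaction. The 10.2 kcal/mol of electronic energy to distort partner A, the 10.7 kcal/mol of electronic energy to distort partner B and the electronic interaction energy of -15.9 kcal/mol between them add up to the barrier of 5.0 kcal/mol in electronic energy above the separated molecules at B3LYP-D3(BJ)/def2-SVP in the gas phase. With the complex as the start, the step has a 17.8 kcal/mol barrier at ωB97M-V/def2-TZVP//B3LYP-D3(BJ)/def2-SVP in the gas phase, in electronic energy, above the complex of the two partners. The blind forecast of 16.0 kcal/mol for the barrier in electronic energy above the complex of the two partners at ωB97M-V/def2-TZVP//B3LYP-D3(BJ)/def2-SVP in the gas phase lies 1.8 kcal/mol under the calculated value and counts as a hit. The closing of the ring comes with a -51.3 kcal/mol reaction energy at ωB97M-V/def2-TZVP//B3LYP-D3(BJ)/def2-SVP in the gas phase, in electronic energy, between the minima at the two ends of the path.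

The geometry of the saddle point comes next. At the terminal carbon, the optimised structure has an N2-C5 distance of 2.01 Å at the transition state. The forecast of 2.18 Å for N2-C5 is 0.17 Å longer than the calculated value. At the carbon bearing the furan ring, the same structure has an N1-C3 distance of 2.39 Å. The forecast of 2.38 Å for N1-C3 is 0.01 Å shorter than the calculated value and counts as a hit. The finished ring has an N2-C5 distance of 1.39 Å at the product end of the path and an N1-C3 distance of 1.45 Å.

How far the bonds have come needs a measure, and by bond order is meant the Wiberg bond order in the IAO basis, by charge the IAO charge, at B3LYP-D3(BJ)/def2-SVP. For the two new bonds, the bond order of N2-C5 at the transition state, 0.40, is larger than that of N1-C3, 0.21. The bonds that the partners bring with them show a bond order of 1.33 for N2-N4 at the transition state, a bond order of 1.24 for N4-N1 and a bond order of 2.38 for C5-C3. N2-C5 makes up 71% of the stretching of the two forming bonds in the imaginary mode, and N1-C3 makes up 29% of the stretching of the two forming bonds in the imaginary mode. N2-C5 stands at 35% of its change in bond order at the transition state, and N1-C3 stands at 22% of its change in bond order. On average the two forming bonds stand at 28% of their change in bond order. On the position of the transition state along the path, the blind forecast that the transition state would be central does not hold: the saddle point is early.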